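A: Start from the drawing, `[H]/N=[C:1](\[C:5](C)=[CH2:4])[NH:3]C`. C1 carries an imine nitrogen, the amine nitrogen N3 and the alkene carbon C5. N3 bears a methyl group and one hydrogen. C5 bears a methyl group and is doubly bonded to the methylene end C4.

B: And the product?

A: `[H]/N=[C:1]1\[C-:5](C)[CH2:4][N@@H+:3]1C`. The bond N3-C4 forms, so a ring of four atoms closes through N3, C1, C5 and C4. C5-C4 drops to a single bond. No hydrogen moves, so N3 is drawn with a positive formal charge and C5 with a negative one.

B: What would one say about the cost from the drawing alone?

A: The forecaster reasoned, mistakenly, that the alkene has nothing on it to pull electrons toward C5, when in fact the conjugated imine at C1 is a π acceptor. It thought that the lone pair on N3 was already shared with C1, which should blunt the attack. The small ring and the unscreened separation of charge were expected to add to the price. The forecaster concluded that the barrier should be very high.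

B: And the position of the saddle point?

A: The forecaster argued that the product should lie high above the reactant, so the transition state should sit close to the product. It expected no intermediate, since no proton transfer goes along with the ring closure.

B: Then walk the path. Conventions, please.

A: Two of them. For the energies, energies are given in electronic energy at B3LYP-D3(BJ)/def2-SVP in the gas phase, unless something else is named, and a barrier is counted from the minimum at the reactant end of the path. For the bonds, by bond order is meant the Wiberg bond order in the IAO basis, by charge the IAO charge.

B: Take a point in the middle of the stretch and look at the nitrogen and the methylene end.

A: The calculation gives that at 49% of the stretch of the path in which the bonds change the electronic energy at B3LYP-D3(BJ)/def2-SVP in the gas phase is 56.8 kcal/mol above the minimum at the reactant end of the path, with N3-C4 at 2.01 Å (bond order 0.38).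

B: Where does the top come?

A: According to the calculation, the transition state lies at 65% of the stretch of the path in which the bonds change. The climb comes out as a barrier of 59.8 kcal/mol in electronic energy above the minimum at the reactant end of the path at B3LYP-D3(BJ)/def2-SVP in the gas phase. On the same geometries the second level gives a barrier of 61.7 kcal/mol in electronic energy above the minimum at the reactant end of the path at ωB97M-V/def2-TZVP//B3LYP-D3(BJ)/def2-SVP in the gas phase.

B: How does that sit with the forecast height?

A: On the height: the blind forecast of 48.0 kcal/mol for the barrier in electronic energy above the minimum at the reactant end of the path at B3LYP-D3(BJ)/def2-SVP in the gas phase came out 11.8 kcal/mol too low.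

B: And the position?

A: On the position: the blind forecast that the transition state would be late holds: judged by how far the bond changes have come, the transition state is late.

B: Now the product end. What do the new bond and the energy look like there?

A: The calculation gives that at 98% of the stretch of the path in which the bonds change the electronic energy at B3LYP-D3(BJ)/def2-SVP in the gas phase is 51.1 kcal/mol above the minimum at the reactant end of the path, with N3-C4 at 1.64 Å (bond order 0.87).

B: Is there any second event between the ends?

A: On the shape of the path: the blind forecast that the path would run in one stage holds: the path has a single stage.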